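Two bonds change in `c1c(F)c(-c2n(c(Cl)n[c:8]2[Cl:2])-c2ccc(cc2)Cl)c(cc1)F.[NH:6]1CCCC1>>Clc1n[c:8]([NH+:6]2CCCC2)c(n1-c1ccc(Cl)cc1)-c1c(F)cccc1F.[Cl-:2]`: C8-N6 forms and C8-Cl2 breaks. In kind, the step is an attack of a neutral amine on a heteroaryl carbon that bears chlorine. The ring of the substrate has five atoms, two of them nitrogen. C8 is a carbon of that ring, and it bears Cl2; its ring neighbours are a nitrogen atom and the carbon that carries the difluorophenyl group. The substrate has three chlorine atoms: Cl2, a second one on the ring carbon between the two ring nitrogens, and a third on the chlorophenyl group. The pyrrolidine is a saturated ring of five atoms, one of them nitrogen. In the reactant that nitrogen, N6, is neutral and bears a hydrogen atom; in the product it bears the hydrogen atom and a positive formal charge, and Cl2 is a chloride anion.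

How high is the barrier of this step? Does the number stay the same when the kind of energy changes, and when the zero of the count moves? What energy separates the two sides of the step?

For the energies here, barriers start from the separate molecules, as gas-phase electronic energy, if nothing else is said. Coordinates and energies rest on the neural network potential OrbMol v2. This step has a barrier that comes to 26.1 kcal/mol in electronic energy above the separated molecules. A single initial conformer underlies the barrier.

The bare electronic energy holds no thermal terms. For those terms, free energy (298 K and 1 atm, Grimme's treatment of low modes) in place of electronic energy raises the barrier counted from the separate molecules by 14.9 kcal/mol. That places the step at a barrier that comes to 41.0 kcal/mol in free energy above the isolated molecules. The treatment of low modes after Grimme gives each vibration an entropy between that of a harmonic oscillator and that of a free rotor, nearer the rotor the softer the vibration, while zero-point energy and enthalpy stay harmonic.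

From where is the barrier counted? Two zeros are available: the separate molecules, and the minimum that the two partners form with each other. The second choice gives a barrier that comes to 34.8 kcal/mol in electronic energy above the two partners' complex. Put as a gap, counting from the partners' complex instead of the separated molecules puts 8.7 kcal/mol on the electronic barrier. In free energy, the same saddle point has a barrier that comes to 36.3 kcal/mol in free energy above the two partners' complex.

What lies on the product side? The step has a -16.3 kcal/mol reaction energy in electronic energy between the two end minima, where the products lie together as an ion pair (a count that starts at the reactant complex). The potential approximates ωB97M-V with def2-TZVPD. The energy of the saddle point was lowered by three tenths of a kcal/mol, to agree with DFT on similar steps.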